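Notes to self, on one step: `C[C:2](C)=[C:4]=O.FC(F)(F)C=[C:1]=[O:7]>>C[C:2]1(C)[C:4](=O)[O:7]/[C:1]1=C\C(F)(F)F`.

The forecaster thought that the two ketenes would be strongly polarized and complementary in their electronics. As drawn, from left to right, this step is a [2+2] cycloaddition of two ketenes to a 4-alkylidene beta-lactone (the diketene type). Partner A is `C[C:2](C)=[C:4]=O`, which bears C2 and C4, and partner B is `[O:7]=[C:1]=CC(F)(F)F`, which bears C1 and O7. Reading the drawn structures: the product holds a four-membered ring with an exocyclic double bond. Two bonds form, C2-C1 and C4-O7, and C2-C4 and C1-O7 each drop to a single bond. Partner A keeps its two methyl groups on C2, and partner B keeps its trifluoromethyl group on the carbon next to C1. The oxygen on C4 stays a carbonyl oxygen, and O7 becomes the ring oxygen.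

The forecaster reasoned that C2 would be the nucleophilic end of an electron-rich cumulene because it bears two alkyl groups. It reasoned that the trifluoromethyl group would pull density out of the cumulated system and leave C1 strongly electrophilic. From there the forecaster pictured C2-C1 forming first and O7 swinging onto C4 only after the barrier. At the saddle point C2-C1 should be a partly formed carbon-carbon bond. C4-O7 should still be long and should have barely begun. The partners would have approached and bent by then, but the ring would be far from closed. With one bond advanced and the other barely begun, the forecaster judged the transition state central overall. The forecaster argued that this push-pull pairing should bring the barrier below that of a symmetric ketene dimerization. The count would start from the complex of the two ketenes.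

Now the calculation, in this order: distances, electrons, energies. How long is the new carbon-carbon contact? The optimised structure has C2-C1 measuring 1.68 Å at the transition state. The forecast of 2.05 Å for C2-C1 is 0.37 Å longer than the calculated value. The yardstick is C2-C1 measuring 1.52 Å at the product end of the path.

And the carbon-oxygen contact? Here the calculation has C4-O7 measuring 2.41 Å at the transition state. The forecast of 2.70 Å for C4-O7 is 0.29 Å longer than the calculated value. Its own yardstick is C4-O7 measuring 1.40 Å at the product end of the path.

On to the electrons, with a definition for later reading: the bond orders are of Wiberg's kind, in the IAO basis and the charges are IAO charges, at B3LYP-D3(BJ)/def2-SVP. The calculation assigns a C2-C1 bond order of 0.68 at the transition state and a C4-O7 bond order of 0.12. The other two bonds on the list show a C2-C4 bond order of 1.16 and a C1-O7 bond order of 1.51. C2-C1 has covered 71% of the way to its product bond order, and C4-O7 has covered 12% of the way to its product bond order. The two forming bonds have made 41% of their change in bond order on average. The blind forecast that the transition state would be central holds: the transition state is central. The path has a single stage, and along the path C2-C1 changes before C4-O7.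

Where does the charge go? Partner A has given up 0.55 e of charge at the transition state, and partner B has taken up 0.55 e of charge at the transition state. Two atoms worth writing down are O7 and C2. O7 carries a charge of -0.23 e on O7 at the reactant end of the path and then a charge of -0.52 e on O7 at the transition state. For C2 the pair is a charge of -0.18 e on C2 at the reactant end of the path and then a charge of -0.04 e on C2 at the transition state.

Orbitals next. The calculation places the HOMO of partner A at -5.9 eV at B3LYP-D3(BJ)/def2-SVP and the LUMO of partner B at -2.0 eV at B3LYP-D3(BJ)/def2-SVP. The gap from the HOMO of partner A to the LUMO of partner B at B3LYP-D3(BJ)/def2-SVP, 3.9 eV, is smaller than the gap from the HOMO of partner B to the LUMO of partner A at B3LYP-D3(BJ)/def2-SVP, 6.8 eV.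

Last come the energies. What follows is electronic energy at ωB97M-V/def2-TZVP on geometries from B3LYP-D3(BJ)/def2-SVP in the gas phase wherever nothing else is named, with each barrier counted from the complex of the two partners. What does reshaping the two ketenes cost? The electronic distortion energy of partner B at B3LYP-D3(BJ)/def2-SVP in the gas phase, 31.7 kcal/mol, is larger than that of partner A, 16.0 kcal/mol. Against that stands an electronic interaction energy of -35.4 kcal/mol between the two distorted partners at the transition state at B3LYP-D3(BJ)/def2-SVP in the gas phase. The whole step has a reaction energy in electronic energy between the minima at the two ends of the path at ωB97M-V/def2-TZVP//B3LYP-D3(BJ)/def2-SVP in the gas phase that comes to -28.4 kcal/mol.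

How high is the climb? With the saddle point and the minima on both sides kept as optimised at B3LYP-D3(BJ)/def2-SVP, the barrier in electronic energy above the complex of the two partners in the gas phase comes to 18.1 kcal/mol at B3LYP-D3(BJ)/def2-SVP, 17.6 kcal/mol at B3LYP-D3(BJ)/def2-TZVP, 17.5 kcal/mol at ωB97X-D/def2-SVP, 17.3 kcal/mol at ωB97X-D/def2-TZVP and 15.8 kcal/mol at ωB97M-V/def2-TZVP. The blind forecast of 17.0 kcal/mol for the barrier in electronic energy above the complex of the two partners at ωB97M-V/def2-TZVP//B3LYP-D3(BJ)/def2-SVP in the gas phase lies 1.2 kcal/mol over the calculated value and counts as a hit.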